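`N#Cc1ccc(N2[CH2:5][CH:7]=[CH:4][CH2:1]2)cc1`

Notes to self on this ring step. The ring nitrogen carries a benzene ring with a cyano group para to it. Flanking that nitrogen are C1 and C5, both ring methylene carbons: C1 carries H1 and C5 carries H5. C5 is bonded to C7, C1 is bonded to C4, and C7 and C4 share the one double bond of the five-membered ring. The step as drawn: `N#Cc1ccc(N2[CH2:5][CH:7]=[CH:4][CH2:1]2)cc1>>N#Cc1ccc(-n2[cH:5][cH:7][cH:4][cH:1]2)cc1.[H][H]`. The step drawn here, read from left to right, is a loss of dihydrogen from a five-membered ring (a 1,4-elimination across the ring). Two bonds break, H5-C5 and C1-H1, and H5-H1 forms, so the products are the ring compound `N#Cc1ccc(-n2cccc2)cc1` and dihydrogen, `[H][H]`.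

What would one expect from the structures alone? The forecaster reasoned that two strong carbon-hydrogen bonds should break while a new bond forms between hydrogens that would start far apart. It argued that bringing them close would cost energy, and it judged the barrier from that cost. The forecaster expected H5-C5 and C1-H1 to stretch nearly in step, since the ring should relate them by approximate symmetry. It reasoned that H5-H1 should form only once both hydrogens were substantially loosened, so H5-C5 should lead H5-H1. The forecaster pictured the bond breaking advanced and the H5-H1 distance still long at the saddle point, and it concluded that the transition state would be central. It also expected a single stage through one transition state.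

Now the calculation. Conventions for these notes: the level is B3LYP-D3(BJ)/def2-SVP in the gas phase, the energies are given in electronic energy and a barrier is counted from the minimum at the reactant end of the path, unless something else is named. Also, by bond order is meant the Wiberg bond order in the IAO basis, by charge the IAO charge.

The atoms to follow along the path are H5, H1, C5 and C1. The point at 26% of the stretch of the path in which the bonds change has an electronic energy at B3LYP-D3(BJ)/def2-SVP in the gas phase of 53.4 kcal/mol above the minimum at the reactant end of the path, with 1.27 Å for H5-H1 (bond order 0.24), 1.40 Å for H5-C5 (0.64), 1.41 Å for C1-H1 (0.63). Where does the transition state lie? The transition state comes at 36% of the stretch of the path in which the bonds change. For its position by bond change, the blind forecast that the transition state would be central holds: the three forming and breaking bonds have made 45% of their change in bond order at the transition state, on average: by that measure (under 40% early, over 60% late) it is central; where it lies on the way, in per cent of the stretch, is another measure. Do C1-H1 and H5-C5 change one after the other? Along the path C1-H1 and H5-C5 change together. The blind forecast that H5-C5 would change before H5-H1 along the path has the numbers leaning in its favour: the bond orders put H5-C5 ahead, though the lead is not wide enough on every measure for a firm call. How many stages does the path have? The forecast that the path would run in one stage holds: the path runs in one stage.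

How high is the saddle point? The calculation finds a 57.8 kcal/mol barrier above the minimum at the reactant end of the path, in electronic energy at ωB97M-V/def2-TZVP//B3LYP-D3(BJ)/def2-SVP in the gas phase. Beside it stands a 56.6 kcal/mol barrier above the minimum at the reactant end of the path, in electronic energy at B3LYP-D3(BJ)/def2-SVP in the gas phase. The blind forecast of 46.0 kcal/mol for the barrier in electronic energy above the minimum at the reactant end of the path at B3LYP-D3(BJ)/def2-SVP in the gas phase proved 10.6 kcal/mol too low.

Now H5-H1, H5-C5 and C1-H1 once more, on the other side of the saddle point. The point at 50% of the stretch of the path in which the bonds change has an electronic energy at B3LYP-D3(BJ)/def2-SVP in the gas phase of 52.0 kcal/mol above the minimum at the reactant end of the path, with 0.90 Å for H5-H1 (bond order 0.65), 1.65 Å for H5-C5 (0.27), 1.65 Å for C1-H1 (0.26). From the point at 50% of that stretch the energy has 39.7 kcal/mol yet to fall to the minimum at the product end of the path. The step as a whole carries a 12.3 kcal/mol reaction energy between the minima at the two ends of the path, in electronic energy at B3LYP-D3(BJ)/def2-SVP in the gas phase.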